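Bonds to make and break, labels as in `CC(C)(OC(F)(F)F)[C:7]#[CH:4].C[S:8][OH:1]>>CC(C)(OC(F)(F)F)/[CH:7]=[CH:4]/[S@:8](C)=[O:1]`: C7-H1 and C4-S8 are new on the product side, and O1-H1 is gone. The step drawn here, read from left to right, is a syn addition of a sulfenic acid to an alkyne over five centres, giving the vinyl sulfoxide. Left side, molecule one: the alkyne `[CH:4]#[C:7]C(C)(C)OC(F)(F)F`. C4 is its terminal carbon and carries its own hydrogen; C7 is the inner alkyne carbon, bonded to a carbon that bears two methyl groups and a trifluoromethoxy group. Left side, molecule two: the sulfenic acid `C[S:8][OH:1]`, where S8 carries a methyl group and O1, and O1 carries H1. Right side: one molecule, the vinyl sulfoxide `C[S@:8](=[O:1])/[CH:4]=[CH:7]/C(C)(C)OC(F)(F)F`. H1 passes from O1 to C7, whose other neighbours are C4 and the carbon with the two methyl groups. C4 holds its own hydrogen and S8. C7-C4 is drawn triple on the left and double on the right, with S8 and the carbon bearing the two methyl groups trans across it. S8 has three neighbours on the right, C4, its methyl carbon and O1, with the sulfur-oxygen link drawn double, and the drawing marks S8 as a stereocentre. A reaction energy is the difference between the separate, relaxed molecules of the two sides; the geometries come from B3LYP-D3(BJ)/def2-SVP and stay the same at both levels; electronic energies in the gas phase are used throughout. From B3LYP/def2-SVP to B3LYP-D3(BJ)/def2-SVP this step's reaction energy goes from -22.7 kcal/mol to -29.1 kcal/mol; that is a shift of -6.4 kcal/mol. For this class (289 counted steps), the median shift is -7.2 kcal/mol, with eight of ten between -9.7 kcal/mol and -5.6 kcal/mol; this step, one of those counted, lies inside that span. With a further step of this class in hand, the reaction energy at B3LYP-D3(BJ)/def2-SVP is estimated as the one at B3LYP/def2-SVP less 7.2 kcal/mol, with a margin of 2.5 kcal/mol, as far as that span reaches from the median; it is the shift's spread that the margin measures: how near either level comes to the true value is another matter. On this step: -22.7 kcal/mol less 7.2 kcal/mol gives -29.9 kcal/mol; at B3LYP-D3(BJ)/def2-SVP the calculation gives -29.1 kcal/mol, a gap of 0.8 kcal/mol, inside the margin.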